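`N[CH:2]1[O:5][CH2:6][CH:4]1N`

The bonds that must break and the bonds that must gain order join C2, C4, O5 and C6 in the reaction `N[CH:2]1[O:5][CH2:6][CH:4]1N>>N/[CH:2]=[CH:4]\N.[O:5]=[CH2:6]`. This step is classed by the bonds that change in it: a carbon-carbon bond breaks, a carbon-oxygen bond breaks, a carbon-carbon single bond becomes a double bond and a carbon-oxygen single bond becomes a double bond; the other members are steps that start from one molecule, taken from two public data sets and computed anew, that share this pattern. The class takes in which changing bonds share an atom and leaves out all else in a structure; in size the members go up to 9 non-hydrogen atoms. The reactant is a diaminooxetane, a saturated ring of four atoms that runs C2, O5, C6, C4 and back to C2. C2 is bonded to O5 and C4 and carries an amino group and one hydrogen, which puts oxygen and nitrogen on one carbon. C4 is bonded to C2 and C6 and also carries an amino group and one hydrogen. C6 is a methylene carbon between C4 and O5. C4-C6 breaks and C2-O5 breaks; these two ring bonds lie opposite each other and share no atom. Each of the other two ring bonds, C2-C4 and C6-O5, shares one atom with each breaking bond. At the saddle point the reacting atoms form a ring of four atoms. The products are two molecules. In cis-diaminoethene, C2-C4 rises to a double bond, with an amino group and a hydrogen on each carbon. In formaldehyde, C6-O5 rises to a double bond, with two hydrogens on C6 and O5 bonded to C6 alone. On geometries from B3LYP-D3(BJ)/def2-SVP throughout: electronic energies in the gas phase, with barriers from the minimum at the reactant end of the path. From B3LYP-D3(BJ)/def2-SVP to ωB97M-V/def2-TZVP this step's barrier goes from 38.5 kcal/mol to 41.3 kcal/mol: by +2.8 kcal/mol. Of its class 99 steps are computed alike: for them that move has a median of +3.8 kcal/mol, and eight of ten lie between +1.7 kcal/mol and +5.4 kcal/mol: this step lies inside that span. For a next step computed alike expect the barrier at ωB97M-V/def2-TZVP within 2.1 kcal/mol of its barrier at B3LYP-D3(BJ)/def2-SVP plus the class's median: eight of ten or more of the counted steps lay inside. With nothing added this step's barriers at B3LYP-D3(BJ)/def2-SVP and at ωB97M-V/def2-TZVP lie 2.8 kcal/mol apart; with the median added the sum reads 42.3 kcal/mol and misses by 1.0 kcal/mol: within the allowance. This step belongs to the 99 steps counted.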